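`C[O:8][C:9](=[O:7])[C:4](C)=[C:6](O)O`

Two bonds carry this rearrangement as drawn: C6-O8 forms and C9-O8 breaks. The reactant `C[O:8][C:9](=[O:7])[C:4](C)=[C:6](O)O` holds a methoxy group whose oxygen, O8, is attached to the ester carbon C9. C9 bears the carbonyl oxygen O7 and is joined to C4, which carries a methyl group and is doubly bonded to C6, the carbon with two hydroxyl groups. In the product `C[O:8][C:6](O)(O)[C:4](C)=[C:9]=[O:7]` the methoxy oxygen stands on C6, which now has three oxygen substituents and a single bond to C4, while C9 is left with two neighbours only, C4 and O7, each drawn as a double bond. The drawn structures thus show that C6-C4 drops to a single bond and that C9-C4 rises to a double bond. The whole reaction is `C[O:8][C:9](=[O:7])[C:4](C)=[C:6](O)O>>C[O:8][C:6](O)(O)[C:4](C)=[C:9]=[O:7]`. The atoms O8, C9, C4 and C6 make up the four-membered ring through which the methoxy group is handed across.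

What the structures leave open can be put as three questions. How high does the energy stand along the transfer of O8? Where on the path does the transition state lie? And is the old bond to O8 given up in advance of the new one, or do the two change side by side?

Two conventions are needed for what comes next. For the energies, unless something else is named, an energy here is an electronic energy at B3LYP-D3(BJ)/def2-SVP in the gas phase, and a barrier is counted from the minimum at the reactant end of the path. For the description of bonding, the bond orders are of Wiberg's kind, in the IAO basis and the charges are IAO charges.

The place to begin is the reactant end of the path, where the matter of interest is the distance from O8 to each of its two carbon partners. The calculation gives the following for the ring there: 2% into the stretch of the path in which the bonds change, the electronic energy at B3LYP-D3(BJ)/def2-SVP in the gas phase stands at 53.3 kcal/mol above the minimum at the reactant end of the path; C6-O8 is 2.38 Å long (bond order 0.04), C9-O8 is 1.42 Å long (0.89).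

The next thing to look at is the top of the profile. According to the calculation, the transition state lies at 43% of the stretch of the path in which the bonds change. At the geometry's own level the calculation gives a barrier in electronic energy above the minimum at the reactant end of the path at B3LYP-D3(BJ)/def2-SVP in the gas phase that comes to 64.2 kcal/mol. A single-point evaluation on the same geometries gives a barrier in electronic energy above the minimum at the reactant end of the path at ωB97M-V/def2-TZVP//B3LYP-D3(BJ)/def2-SVP in the gas phase that comes to 61.9 kcal/mol.

Beyond the saddle point, attention goes to the product end, and again to the two contacts of O8, now with the roles of C6 and C9 exchanged in the drawn structures. The calculation finds that 99% into the stretch of the path in which the bonds change, the electronic energy at B3LYP-D3(BJ)/def2-SVP in the gas phase stands at 41.1 kcal/mol above the minimum at the reactant end of the path; C6-O8 is 1.44 Å long (bond order 0.88), C9-O8 is 2.28 Å long (0.06).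

There remains the question of sequence within the four-membered ring, which a pair of points does not address on its own terms and which is settled by following the bond orders over the whole stretch. On that count the calculation finds that along the path C6-O8 and C9-O8 change together.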